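Notes on `C[C:9]([CH3:8])=[C:6](C)[C:2](c1cccc(C(F)(F)F)c1)=[O:4]>>C[C:9](=[CH2:8])/[C:6](C)=[C:2](/c1cccc(C(F)(F)F)c1)[OH:4]`: the bond to break is H8-C8, the bond to make is H8-O4.

As drawn, from left to right, this step is a [1,5] sigmatropic shift of hydrogen from a methyl group, cis to the carbonyl group, to the oxygen of an enone or enal, giving a dienol.

Reading the drawing: C8 is a methyl carbon on C9, C9 is double-bonded to C6, C6 is joined to the carbonyl carbon C2, and C2 also carries the aryl ring with its trifluoromethyl group. In the drawn product, C8-C9 rises to a double bond, C6-C2 rises to a double bond, C9-C6 drops to a single bond and C2-O4 drops to a single bond.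

The saddle point and the minima on both sides were optimised at B3LYP-D3(BJ)/def2-SVP, and every other level here is a single point on those geometries. Open for me: how high is the barrier at each level, and how far does each single point stand from the geometries' own level?

The level is B3LYP-D3(BJ)/def2-SVP in the gas phase, the energies are given in electronic energy and a barrier is counted from the reactant at its lowest located minimum, unless something else is named. For this hydrogen shift from C8 to O4, the calculation gives a barrier of 28.1 kcal/mol in electronic energy above the reactant at its lowest located minimum at B3LYP-D3(BJ)/def2-SVP in the gas phase.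

Now the five single points on the same saddle point. The first one brings a barrier of 31.9 kcal/mol in electronic energy above the reactant at its lowest located minimum at B3LYP-D3(BJ)/6-31G(d)//B3LYP-D3(BJ)/def2-SVP in the gas phase. The second stands at a barrier of 33.9 kcal/mol in electronic energy above the reactant at its lowest located minimum at M06-2X/6-31G(d)//B3LYP-D3(BJ)/def2-SVP in the gas phase. The third comes out as a barrier of 32.1 kcal/mol in electronic energy above the reactant at its lowest located minimum at M06-2X/6-311+G(d,p)//B3LYP-D3(BJ)/def2-SVP in the gas phase. The fourth carries a barrier of 30.6 kcal/mol in electronic energy above the reactant at its lowest located minimum at ωB97X-D/def2-SVP//B3LYP-D3(BJ)/def2-SVP in the gas phase. The fifth closes the series with a barrier of 32.5 kcal/mol in electronic energy above the reactant at its lowest located minimum at ωB97X-D/6-311+G(d,p)//B3LYP-D3(BJ)/def2-SVP in the gas phase.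

Next the other end of the path, the dienol against the starting ketone. On the optimised minima the calculation has an 11.1 kcal/mol reaction energy in electronic energy between the reactant and the product, each at its lowest located minimum at B3LYP-D3(BJ)/def2-SVP in the gas phase. The single points, in the same order, start with a 15.2 kcal/mol reaction energy in electronic energy between the reactant and the product, each at its lowest located minimum at B3LYP-D3(BJ)/6-31G(d)//B3LYP-D3(BJ)/def2-SVP in the gas phase. Then comes a 13.3 kcal/mol reaction energy in electronic energy between the reactant and the product, each at its lowest located minimum at M06-2X/6-31G(d)//B3LYP-D3(BJ)/def2-SVP in the gas phase. The third entry is a 9.3 kcal/mol reaction energy in electronic energy between the reactant and the product, each at its lowest located minimum at M06-2X/6-311+G(d,p)//B3LYP-D3(BJ)/def2-SVP in the gas phase. The fourth is an 11.8 kcal/mol reaction energy in electronic energy between the reactant and the product, each at its lowest located minimum at ωB97X-D/def2-SVP//B3LYP-D3(BJ)/def2-SVP in the gas phase. The fifth is an 11.7 kcal/mol reaction energy in electronic energy between the reactant and the product, each at its lowest located minimum at ωB97X-D/6-311+G(d,p)//B3LYP-D3(BJ)/def2-SVP in the gas phase.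

Back to the saddle point for the shifts, taken in that same order. To begin with, set against B3LYP-D3(BJ)/def2-SVP, B3LYP-D3(BJ)/6-31G(d)//B3LYP-D3(BJ)/def2-SVP raises the barrier, counted from the reactant at its lowest located minimum, by 3.8 kcal/mol; both barriers are in electronic energy in the gas phase. Second, set against B3LYP-D3(BJ)/def2-SVP, M06-2X/6-31G(d)//B3LYP-D3(BJ)/def2-SVP raises the barrier, counted from the reactant at its lowest located minimum, by 5.8 kcal/mol; both barriers are in electronic energy in the gas phase. Third, set against B3LYP-D3(BJ)/def2-SVP, M06-2X/6-311+G(d,p)//B3LYP-D3(BJ)/def2-SVP raises the barrier, counted from the reactant at its lowest located minimum, by 4.0 kcal/mol; both barriers are in electronic energy in the gas phase. Fourth, set against B3LYP-D3(BJ)/def2-SVP, ωB97X-D/def2-SVP//B3LYP-D3(BJ)/def2-SVP raises the barrier, counted from the reactant at its lowest located minimum, by 2.5 kcal/mol; both barriers are in electronic energy in the gas phase. Fifth, set against B3LYP-D3(BJ)/def2-SVP, ωB97X-D/6-311+G(d,p)//B3LYP-D3(BJ)/def2-SVP raises the barrier, counted from the reactant at its lowest located minimum, by 4.4 kcal/mol; both barriers are in electronic energy in the gas phase.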